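Which bonds change when this molecule rearranges, `COC[S@:7](=O)[O:5][CH2:2][CH:6]=[CH2:1]>>COC[S@@:7](=O)([CH2:1][CH:6]=[CH2:2])=[O:5]`, and what sits at the atoms that react?

C1-S7 has to form and C2-O5 has to break. As drawn, from left to right, this step is a [2,3] rearrangement of an allyl sulfinate to an allyl sulfone. Take the reactant on the left: S7 carries a doubly bonded oxygen, a methoxymethyl group and O5, and O5 links S7 to the allyl chain through C2. In that chain C2 is a methylene end joined to C6, which bears one hydrogen and is doubly bonded to the other methylene end, C1. In the product on the right, S7 is bonded to C1 and holds O5 as its second doubly bonded oxygen. The O5-S7 bond rises to a double bond. C1-C6 drops to a single bond, and C6-C2 rises to a double bond. At the saddle point the reacting atoms S7, O5, C2, C6 and C1 form a ring of five atoms.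

No structure was relaxed in a solvent model: each such model acts on the gas-phase geometries as they are; the zero of every barrier is the reactant at its lowest located minimum; all barriers rest on electronic energies from B3LYP-D3(BJ)/def2-SVP. From a conductor-like polarizable continuum model of acetonitrile to the SMD (solvation model based on density) continuum model of acetonitrile this step's barrier goes from 30.6 kcal/mol to 31.1 kcal/mol; that makes a shift of +0.5 kcal/mol. Looking at all 96 counted steps of this class, a median shift of +0.5 kcal/mol is found, and a span of +0.3 kcal/mol to +0.9 kcal/mol for eight of ten; this step belongs to those counted and lies within that span. As for a further step of this class, add 0.5 kcal/mol to the value in the conductor-like model of acetonitrile, and the result estimates that step's barrier in the SMD model of acetonitrile, in most cases within 0.4 kcal/mol (so far does the span reach from its median); the margin speaks of the shift alone and leaves open whether either model is right; more than half of the median shift is margin here (0.4 kcal/mol of 0.5 kcal/mol): the direction carries to a further step, the size much less so. Put to this step, the rule gives 30.6 kcal/mol plus 0.5 kcal/mol, or 31.1 kcal/mol: to the tenth the barrier computed in the SMD model of acetonitrile; had nothing been added, 0.5 kcal/mol would lie between the two.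

How often such an estimate holds was counted on some computed cases of the class; for further cases it may hold less often.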